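Methyl groups stand on three of the reacting atoms of `C/[CH:2]=[CH:8]\[CH3:6].C/[N:5]=[CH:1]/C>>C[NH:5][CH:1](C)[CH:2](C)[CH:8]=[CH2:6]`: on C1, on C2 and on N5, and C6 is itself the carbon of a methyl group. Its class: steps of two public data sets, computed anew, in which bonds between the same elements form, break and change their order in the same pattern.

The alkene `C/[CH:2]=[CH:8]\[CH3:6]` is a butene with a carbon-carbon double bond between C2 and C8. Each of these two carbons bears one hydrogen and one methyl group, and the two methyl groups stand cis across the double bond. The methyl group on C8 is the one that reacts: its carbon is C6, and H6 is one of its three hydrogens. The methyl group on C2 takes no part in any bond change. The imine `C/[CH:1]=[N:5]/C` has a double bond between C1 and N5, with the methyl group on C1 and the methyl group on N5 trans across it. C1 also bears one hydrogen, and N5 bears none as drawn. Neither molecule carries a formal charge, and neither holds a ring.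

Two bonds form in this step: C1-C2 joins the imine carbon to an alkene carbon, and N5-H6 puts a hydrogen on the nitrogen. One bond breaks: C6-H6, so the hydrogen passes from the methyl carbon C6 to N5. C8-C2 drops to a single bond, C6-C8 rises to a double bond, and C1-N5 drops to a single bond. At the saddle point the reacting atoms C1, C2, C8, C6, H6 and N5 form a ring of six atoms.

The product is an open-chain secondary amine. N5 now bears a hydrogen, and C2 now bears C1 and a vinyl group that ends in the methylene carbon C6.

Gas phase, electronic energies, barriers from the separated molecules; the geometries come from B3LYP-D3(BJ)/def2-SVP. The barrier of this step: 32.9 kcal/mol at M06-2X/def2-TZVP; 35.0 kcal/mol at ωB97M-V/def2-TZVP; the move, +2.1 kcal/mol. In its class, 52 steps computed alike, the same change comes to +1.4 kcal/mol in the median and to between +0.3 kcal/mol and +2.1 kcal/mol in eight of ten: this step lies at the upper edge of that span. Add the class's median to a barrier at M06-2X/def2-TZVP: in eight of ten or more of these steps the sum lay within 1.1 kcal/mol of the barrier at ωB97M-V/def2-TZVP; on a next step of the class allow for as much. This step's own sum, 34.3 kcal/mol, misses its barrier at ωB97M-V/def2-TZVP by 0.7 kcal/mol: within the allowance; with nothing added the two barriers lie 2.1 kcal/mol apart; this step is itself among the 52 steps counted.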